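How does this ring come apart, bond by bond: `C[C:1]1(C)[CH2:4][N:6](c2ccc(C#N)cc2)[C:5]1=O>>C[C:1](C)=[CH2:4].N#Cc1ccc([N:6]=[C:5]=O)cc1`?

Begin with the bonds: C1-C5 and C4-N6 have to break, and these two ring bonds share no atom. The step drawn here, read from left to right, is a [2+2] cycloreversion of a beta-lactam to an alkene and an isocyanate. On the alkene side, C1-C4 rises to a double bond; on the isocyanate side, N6-C5 rises to a double bond.

Now look at what sits where. The reactant is a four-membered ring. C1 carries two methyl groups, C4 is a methylene, C5 carries the carbonyl oxygen, and N6 bears a phenyl ring with a cyano group in the para position. The fragment with C1 and C4 leaves as the alkene, its two methyl groups still on C1. The fragment with N6 and C5 leaves as the isocyanate, with the aryl group still on N6 and the oxygen still on C5.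

That leaves some open questions. Do the two bonds change in one stage, or does the path stop at an intermediate? Which of them has come further at the transition state? And what happens to the charges at the two ends of C4-N6?

On the shape of the path, along the path the bonds change in one stage. The ring starts out with a C1-C5 distance of 1.55 Å at the reactant end of the path and a C4-N6 distance of 1.47 Å. The saddle point shows 1.90 Å for C1-C5 and 2.26 Å for C4-N6 at the transition state.

Lengths alone give no common scale for progress. For that scale, by bond order is meant the Wiberg bond order in the IAO basis, by charge the IAO charge, at B3LYP-D3(BJ)/def2-SVP. C1-C5 stands at 51% of its change in bond order at the transition state, while C4-N6 stands at 80% of its change in bond order. Along the path C1-C5 lags behind C4-N6. On average the two breaking bonds stand at 65% of their change in bond order at the transition state, and this is a late transition state.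

Turn to the charges along C4-N6. The calculation places a charge of -0.16 e on N6 at the reactant end of the path and a charge of -0.40 e on N6 at the transition state. The other end of that bond shows a charge of -0.14 e on C4 at the reactant end of the path and a charge of -0.08 e on C4 at the transition state.

Now the cost of the step. For what comes next, unless the sentence names something else, read every energy as electronic energy at ωB97M-V/def2-TZVP on geometries from B3LYP-D3(BJ)/def2-SVP in the gas phase and every barrier as measured from the reactant at its lowest located minimum. How high is the climb? It comes to a 59.7 kcal/mol barrier in electronic energy above the reactant at its lowest located minimum at ωB97M-V/def2-TZVP//B3LYP-D3(BJ)/def2-SVP in the gas phase. And where does the step end? It ends with a reaction energy that comes to 20.4 kcal/mol in electronic energy between the separate, relaxed molecules of the two sides at ωB97M-V/def2-TZVP//B3LYP-D3(BJ)/def2-SVP in the gas phase.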